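Bonds to make and break, read off `[BH3-:1][NH3+:9].N#Cc1ccc([C:5](C2CC2)=[O:6])cc1>>[BH2:1][NH2:9].N#Cc1ccc([C@@H:5](C2CC2)[OH:6])cc1`: H9-O6 and H1-C5 form, H9-N9 and B1-H1 break.

The step drawn here, read from left to right, is a transfer of two hydrogens from an amine borane to a carbonyl group.

Left-hand partner first. It is ammonia borane: one boron, B1, joined to one nitrogen, N9, by a single bond, with a formal minus charge on B1 and a formal plus charge on N9. Each of these two atoms carries three hydrogens. Two of the six move: H1 on B1 and H9 on N9. The other four stay where they are.

The other partner is a ketone. Its carbonyl carbon, C5, is double-bonded to O6 and carries two carbon substituents: a cyclopropyl group, a saturated three-membered ring attached through one of its ring carbons, and a benzene ring. That benzene ring has a cyano group on the ring carbon para to C5. C5 bears no hydrogen in the ketone, and O6 is bonded to C5 alone. The cyano group and both rings stay out of the bonds that change.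

Now the pairing. H1 passes from boron to carbon and H9 from nitrogen to oxygen, so the two hydrogens leave neighbouring atoms of the borane and arrive on neighbouring atoms of the carbonyl group. C5-O6 drops to a single bond.

What is new on the product side: an alcohol whose C5 bears the former H1, drawn with a defined configuration, and whose O6 bears the former H9, next to aminoborane, where B1 and N9 each bear two hydrogens and no formal charges are drawn.

Counted from the separated molecules: electronic energies, gas phase, geometries from B3LYP-D3(BJ)/def2-SVP throughout.

+3.5 kcal/mol: by so much this step's barrier moves from B3LYP-D3(BJ)/def2-SVP, 2.2 kcal/mol, to B3LYP-D3(BJ)/def2-TZVP, 5.7 kcal/mol.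

The 41 steps of its class computed alike show +3.6 kcal/mol in the median for that change, eight of ten between +3.1 kcal/mol and +4.0 kcal/mol: this step lies inside that span.

What to allow for on a next step of this class computed alike: 0.5 kcal/mol around the barrier at B3LYP-D3(BJ)/def2-SVP with the class's median added, as in eight of ten or more of these steps.

This step's own sum, 5.8 kcal/mol, misses its barrier at B3LYP-D3(BJ)/def2-TZVP by 0.1 kcal/mol: within the allowance; with nothing added the two barriers lie 3.5 kcal/mol apart; this step is one of the 41 steps counted.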